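The ring of atoms in which the bonds change has six members, four carbons from one molecule and two from the other, in the reaction `CO[C:9]([CH:6]=[CH2:1])=[CH2:4].COC(=O)[C:2](Br)=[CH2:5]>>COC(=O)[C@@:2]1(Br)[CH2:4][C:9](OC)=[CH:6][CH2:1][CH2:5]1`. The four-carbon partner is the diene, a chain C1, C6, C9, C4 with double bonds C1-C6 and C9-C4; a methoxy group sits on the inner carbon C9, and C1 and C4 are methylene ends. The other partner is the dienophile, a methyl acrylate with a bromine atom on its alpha carbon: its double bond is C5-C2, C5 is a methylene end, and C2 bears the bromine and the methoxycarbonyl group. C1-C5 and C4-C2 form, joining the ends of the diene to the dienophile's two carbons. C1-C6, C9-C4 and C5-C2 each drop to a single bond, and C6-C9 rises to a double bond. The transition state is exo, with the methoxycarbonyl group away from the diene's two inner carbons, and s-cis. The product has a new ring of six carbon atoms, in which C2 now bears C4, C5, the bromine and the ester group. 50 reactions that we have computed ourselves make up a card (the numbers of one class's reactions, counted together) of this reaction's class: each is, as drawn, a Diels-Alder reaction; these reactions all pair itaconic anhydride or a monosubstituted alkene with a 1-substituted or 2-substituted open-chain diene, or a 1,1-disubstituted alkene with a 2-substituted one; where a reaction has more than one path, the card counts the one that puts the dienophile's carbonyl group on its double bond exo (away from the diene's inner carbons) and places the carbon that bears it 1,3 to the diene's substituted carbon on the new ring. A barrier counts from the separated molecules; all energies are electronic, at ωB97M-V/def2-TZVP//B3LYP-D3(BJ)/def2-SVP in the gas phase. The card's median barrier is 16.7 kcal/mol, and eight of ten of its barriers lie between 15.3 kcal/mol and 22.0 kcal/mol. The card's test on itself: each member is left out in turn and given the median of the others; the mean absolute error is 2.0 kcal/mol, and 72% of the estimates lie within two kcal/mol. Made without this reaction, the estimate is 16.7 kcal/mol. 18.7 kcal/mol is the barrier from this reaction's own calculation. Of the card's barriers eight in ten fill a range, and this one lies inside it. By 2.0 kcal/mol the estimate is too low: a miss about as large as the card's mean error, 2.0 kcal/mol. Of the two forming bonds the card counts, in each reaction, the shorter and the longer; at the saddle point, for the shorter forming bond (C1-C5 here) the card's middle eight tenths run from 2.05 Å to 2.13 Å, the card's estimate is 2.10 Å, the calculated length 2.03 Å; for the longer forming bond (C4-C2 here) the card's middle eight tenths run from 2.39 Å to 2.50 Å, the card's estimate is 2.45 Å, the calculated length 2.48 Å.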